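How does `CCNC(=O)O` shed ethene in a single step, and what does that cost? Look at the labelled drawing, `O[C:2](=[O:9])[NH:8][CH2:7][CH3:3]>>[CH2:3]=[CH2:7].O[C:2]([OH:9])=[NH:8]`. You have an ethyl group on N8, made of C7 and the methyl carbon C3, and N8 is bonded to the carboxyl carbon C2, which bears the carbonyl oxygen O9 and a hydroxyl group. Which bonds have to change? C3-H3 breaks, C7-N8 breaks, and O9-H3 forms. Between the drawings, C7-C3 rises to a double bond, N8-C2 rises to a double bond, and C2-O9 drops to a single bond. Count the atoms involved: H3, C3, C7, N8, C2 and O9, so the reacting atoms form a ring of six at the transition state. The products are `C=C` and `N=C(O)O`. What is open? How stretched each bond is at the saddle point, how evenly the changes are shared, and how high the barrier stands.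

The RGD1 data set reports no path followed from this saddle point at a DFT level; it assigned the saddle point to this reaction with a trained classifier. The saddle point and the energies are the set's: electronic energies at B3LYP-D3/TZVP in the gas phase, each side as the set optimised it, each molecule on its own. Ours, at B3LYP-D3(BJ)/def2-SVP on the set's geometries, are the bond orders (Wiberg, IAO basis) and the IAO charges.

What are the distances in that ring? The optimised saddle point has 1.28 Å for O9-H3 and 1.35 Å for C3-H3 and 2.24 Å for C7-N8 at the transition state. How far has each bond come? For the hydrogen, O9-H3 stands at 47% of its change in bond order, and C3-H3 stands at 53% of its change in bond order. For the bond to nitrogen, C7-N8 stands at 66% of its change in bond order. Do the skeleton bonds share in this? The carbon pair shows a bond order of 1.45 for C7-C3, and next to it stands a bond order of 1.48 for N8-C2. How evenly is it all spread? The calculation finds a synchronicity of 0.90 at the transition state. Which side does the structure look like? Here on average the three forming and breaking bonds stand at 55% of their change in bond order at the transition state, and the saddle point is central.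

Now the energies. How high is the climb? You get a barrier above the reactant that comes to 69.3 kcal/mol. How do the two sides compare? The computed answer is a 52.7 kcal/mol reaction energy. And the way back? That leaves a 16.6 kcal/mol reverse barrier above the separate products.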